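`O=[C:8]([N:4]=[N+:7]=[N-:2])[c:3]1cccc(F)c1>>[N:2]#[N:7].O=[C:8]=[N:4][c:3]1cccc(F)c1`

`O=[C:8]([N:4]=[N+:7]=[N-:2])[c:3]1ccoc1>>[N:2]#[N:7].O=[C:8]=[N:4][c:3]1ccoc1`

Taken from left to right as drawn, each of the two reactions is a Curtius rearrangement.

The 3-fluorophenyl member and the 3-furyl member share one reacting core, told once here. Left-hand side: a single molecule, an acyl azide. Its carbonyl carbon C8 carries the oxygen, a ring through C3, and the azide chain of N4, N7 and N2 through N4. Right-hand side: two molecules, dinitrogen made of N2 and N7, and an isocyanate in which N4 stands between C8 and C3.

New on the right: the C3-N4 bond. Gone from the left: C3-C8 and N4-N7. Also, C8-N4 rises to a double bond, and N7-N2 is a triple bond on the right-hand side.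

The one changed group is the ring: a six-membered carbon ring with a fluorine in the 3-fluorophenyl member, a five-membered ring with one oxygen in the 3-furyl member. Its attachment atom is C3, itself an atom whose bonds change: the group stands on C8 on the left-hand side and on N4 on the right-hand side. Where the two rings differ lies further off. In the 3-fluorophenyl member, one ring carbon separates C3 from the carbon carrying fluorine. In the 3-furyl member, one ring carbon separates C3 from the oxygen.

For both members the reaction energy is taken between the separate, relaxed molecules of the two sides, right-hand side less left-hand side; only the level changes; the reaction energies stay electronic and in the gas phase; a difference of 1.0 kcal/mol or less is too close to call; above that, the lower reaction energy is the more negative or less positive one; the four numbers rest on the structures optimised at B3LYP-D3(BJ)/def2-SVP.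

For the reaction energy at B3LYP/def2-SVP the calculation returns -47.3 kcal/mol for the 3-fluorophenyl member and -44.3 kcal/mol for the 3-furyl member: the 3-fluorophenyl member is lower in reaction energy by 3.0 kcal/mol.

The reaction energies at B3LYP-D3(BJ)/def2-SVP are -44.2 kcal/mol (the 3-fluorophenyl member) and -41.3 kcal/mol (the 3-furyl member); the difference comes to 2.9 kcal/mol, and the lower value belongs to the 3-fluorophenyl member.

The difference, the 3-furyl member's reaction energy less the 3-fluorophenyl member's, is what a formal exchange would cost or give: the 3-furyl member's reaction forwards together with the 3-fluorophenyl member's backwards.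

From B3LYP/def2-SVP to B3LYP-D3(BJ)/def2-SVP, +3.1 kcal/mol is the shift of the 3-fluorophenyl member's reaction energy and +3.0 kcal/mol that of the 3-furyl member's; the difference reads +3.0 kcal/mol at B3LYP/def2-SVP and +2.9 kcal/mol at B3LYP-D3(BJ)/def2-SVP and so changes by 0.1 kcal/mol.

Within the class (297 counted pairs from 203 reactions), a reaction energy shifts by 3.1 kcal/mol in the median, a difference by 0.3 kcal/mol (sizes only); eight in ten differences change by 1.0 kcal/mol at most; ranking is possible at B3LYP/def2-SVP for 145 pairs: at B3LYP-D3(BJ)/def2-SVP the ranking comes out the same in 126, opposite in none, too close to call in 19; the pairs counted for the class include this pair.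

Given a further pair from this class, the difference at B3LYP/def2-SVP is kept as the estimate at B3LYP-D3(BJ)/def2-SVP, with 1.0 kcal/mol either way covering eight cases out of ten; the lower member stays the lower in 126 of 145 pairs that can be ranked; one reaction energy alone shifts by 3.1 kcal/mol in the median, at least double the 0.3 kcal/mol of a difference; the 1.0 kcal/mol reflects how the differences scatter, not how accurate either level is.

This pair's own difference changes by 0.1 kcal/mol between the two settings, within the rule's 1.0 kcal/mol; the ranking is the same both times: the 3-fluorophenyl member lies lower at B3LYP/def2-SVP and at B3LYP-D3(BJ)/def2-SVP.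

How often such an estimate holds was counted on some computed cases of the class; for further cases it may hold less often.

With the geometries unchanged, a better level, ωB97M-V/def2-TZVP, gives reaction energies of -53.3 kcal/mol for the 3-fluorophenyl member and -49.6 kcal/mol for the 3-furyl member.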